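`COc1c[c:1]([O:9]C)[c:4](-[c:7]2[c:6]([CH3:10])nn(-c3ccccc3)[c:8]2[O:3][CH3:5])[cH:12]c1`

This molecule has a five-membered pyrazole ring and a six-membered benzene ring, joined by the single bond C7-C4; a phenyl group sits on the pyrazole nitrogen bonded to C8, and a methoxy group sits on the benzene ring opposite C4. You asked what the barrier is when one ring turns past the other, and this is the drawing to start from: `COc1c[c:1]([O:9]C)[c:4](-[c:7]2[c:6]([CH3:10])nn(-c3ccccc3)[c:8]2[O:3][CH3:5])[cH:12]c1`. The moving part is that bond C7-C4, with everything else carried along. The step is a rotation about the bond linking two aromatic rings, through the flat form. Of the four atoms beside the axis, C6 bears a methyl group, C8 bears a methoxy group, C1 bears a methoxy group and C12 bears a hydrogen. The coordinates and energies come from OrbMol v2, a neural network potential.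

The forecaster looked at the junction and reasoned that a five-membered ring splayed its outer bonds wider than a six-membered ring, which left its substituents further from the partner ring than in a comparable biphenyl. It still noted that the ortho positions that mattered were occupied, with only C12 carrying a small hydrogen. For the first minimum it pictured strongly twisted rings, held short of a right angle by some conjugation between the electron-rich rings. It placed the methoxy on C8 well out of the pyrazole plane, pushed by the phenyl neighbour, and kept the methoxy on C1 in its ring plane with its methyl pointing away from the moving bond. In the flat form it foresaw clashes at once, O3 meeting O9 with lone-pair repulsion and the methyl on C6 pressing against H12. It judged the oxygen contact moderate, as the oxygens were small and their methyls could turn away, and it added a little for the methyl against hydrogen. With outward bending, a stretched central bond and regained conjugation as relief, it committed to a barrier well below that of hindered biphenyls.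

Now for the calculation, beginning with its source. The potential was built to copy ωB97M-V with def2-TZVPD. Follow the geometry first. The twist about C7-C4 moves from about 55° through 1° at the saddle point to about 55°. On the twist at the start the forecaster named 60°, which is about 5° too wide. The dihedral angle C6-C7-C4-C1 measures -179° at the transition state. At the saddle point C6 faces C12 and C8 faces C1. Where C6 passes C12, H10···H12 closes to 2.02 Å at the saddle point, and where C8 passes C1, the nearest approach is H5···O9 at 2.53 Å. The angle C6-C7-C4 is 126° at the start, 126° at the saddle point and 127° at the end. C8-O3 turns as well on the way. Then come the energies, which answer your question. The zero is the first minimum, with gas-phase electronic energy. The path climbs to a saddle point 9.6 kcal/mol above the start. The path started from one initial conformer. The guess for the barrier, 10.5 kcal/mol, ended up 0.9 kcal/mol too high. Counted from the start, the final form is 1.3 kcal/mol higher, and the path back starts with a return barrier of 8.3 kcal/mol. A second flat form, C6 beside C1, was left out.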